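`CCC[C:4]1=[C:3](OC)[CH2:6][C:2](=O)[O:5][CH2:8]1`

What does replacing the propyl group on C4 with a 2-pyridyl group do to the barrier of this lactone fragmentation and to its transition state?

The two lactones are `CCC[C:4]1=[C:3](OC)[CH2:6][C:2](=O)[O:5][CH2:8]1` and `CO[C:3]1=[C:4](c2ccccn2)[CH2:8][O:5][C:2](=O)[CH2:6]1`. Each six-membered ring carries a methoxy group on C3, and C3 is double-bonded to C4, the atom that bears the propyl or the 2-pyridyl group. C4 is also bonded to the methylene carbon C8, which is bonded to the ring oxygen O5. C3 is also bonded to the methylene carbon C6, which is bonded to the carbonyl carbon C2.

The reactions as drawn are `CCC[C:4]1=[C:3](OC)[CH2:6][C:2](=O)[O:5][CH2:8]1>>CCC[C:4]([C:3](OC)=[CH2:6])=[CH2:8].O=[C:2]=[O:5]` and `CO[C:3]1=[C:4](c2ccccn2)[CH2:8][O:5][C:2](=O)[CH2:6]1>>CO[C:3]([C:4](c1ccccn1)=[CH2:8])=[CH2:6].O=[C:2]=[O:5]`. C6-C2 and C8-O5 break, and C2 and O5 leave as carbon dioxide. C6-C3, C4-C8 and O5-C2 each rise to a double bond, and C3-C4 drops to a single bond. The varied group stays bonded to C4 throughout, and C4 is the direct neighbour of C8, the carbon that loses O5.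

The forecaster expected the transition state to carry allylic-cation-like positive charge over C8, C4 and C3. It thought a flat 2-pyridyl ring could spread that charge and the pi density of the emerging diene, but it was mistaken about the charge, which in an allyl cation lies on the end carbons and cannot spread by conjugation into a group on the middle carbon, here C4. The forecaster judged that a propyl group would respond only weakly. The forecaster expected the 2-pyridyl member to have the lower barrier, and it guessed a definite gap between the two.

Barriers are counted from the reactant at its lowest located minimum; unless something else is named they are given in electronic energy, in the gas phase, at ωB97M-V/def2-TZVP//B3LYP-D3(BJ)/def2-SVP. On the direction of the effect, the blind forecast that the 2-pyridyl member would have the lower barrier does not hold: the barrier in electronic energy above the reactant at its lowest located minimum at ωB97M-V/def2-TZVP//B3LYP-D3(BJ)/def2-SVP in the gas phase for the 2-pyridyl member, 36.1 kcal/mol, is higher than that for the propyl member, 33.6 kcal/mol. The size of the gap comes next: the blind forecast of 3.0 kcal/mol for the gap by which the 2-pyridyl member would lie below the other, both barriers taken in electronic energy above the reactant at its lowest located minimum at ωB97M-V/def2-TZVP//B3LYP-D3(BJ)/def2-SVP in the gas phase, came out 5.5 kcal/mol too large. Going from the propyl member to the 2-pyridyl member, the barrier in electronic energy above the reactant at its lowest located minimum at ωB97M-V/def2-TZVP//B3LYP-D3(BJ)/def2-SVP in the gas phase of the 2-pyridyl member lies 2.5 kcal/mol above that of the propyl member.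

Now the transition states. The bond orders are of Wiberg's kind, in the IAO basis, at B3LYP-D3(BJ)/def2-SVP. The bond to ask about next is C8-O5, at the neighbouring carbon of the varied position. C8-O5 at the transition state of the propyl member, 2.19 Å, is shorter than that bond at the transition state of the 2-pyridyl member, 2.25 Å. The other breaking bond is C6-C2. The propyl member has C6-C2 at 1.67 Å at the transition state of the propyl member, and the 2-pyridyl member has C6-C2 at 1.70 Å at the transition state of the 2-pyridyl member.

Within each transition state, the two breaking bonds can be set side by side. For the first member, at the transition state of the propyl member, C6-C2 is less advanced than C8-O5. For the second, at the transition state of the 2-pyridyl member, C8-O5 is further along than C6-C2. On the position along the path, the transition state is central in both members. Across the pair, the two members are about the same in the mean share of their change in bond order that the two breaking bonds have made and the synchronicity, all at the transition state.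

The step ends at the diene and carbon dioxide, and for these products the reaction energy in electronic energy between the separate, relaxed molecules of the two sides at ωB97M-V/def2-TZVP//B3LYP-D3(BJ)/def2-SVP in the gas phase for the propyl member, -0.8 kcal/mol, is lower than that for the 2-pyridyl member, 1.0 kcal/mol. With the energies of the geometry level alone, the barrier in electronic energy above the reactant at its lowest located minimum at B3LYP-D3(BJ)/def2-SVP in the gas phase for the propyl member, 29.4 kcal/mol, is lower than that for the 2-pyridyl member, 32.9 kcal/mol.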